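`C[C:8]#[CH:7].C[S:4][OH:3]>>C[C:8](=[CH2:7])[S@:4](C)=[O:3]`

`C[C:8]#[CH:7].COc1ccc([S:4][OH:3])cc1>>COc1ccc([S@@:4]([C:8](C)=[CH2:7])=[O:3])cc1`

Each of the two reactions drawn here, read from left to right, is a syn addition of a sulfenic acid to an alkyne over five centres, giving the vinyl sulfoxide.

Same in both reactions: the alkyne is propyne, with a methyl group on C8 and a terminal hydrogen on C7, and its partner is a sulfenic acid, in which S4 bears a hydroxyl group made up of O3 and H3. The methyl member and the 4-methoxyphenyl member make the same bond changes. Two bonds form, C7-H3 and C8-S4, and one breaks, O3-H3. H3 passes from O3 to C7. C7-C8 is drawn triple in propyne and double in the product. O3 stays on S4, drawn with a single bond in the acid and a double bond in the product.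

The one group that changes is the one on S4. In the methyl member it is a methyl group. In the 4-methoxyphenyl member it is a benzene ring bound to S4 through one ring carbon, with a methoxy group at the para position. In both members this group sits directly on S4, an atom that gains a bond.

The products are vinyl sulfoxides. S4 holds O3, the varied group and C8. C8 holds its methyl group and a double bond to C7, a methylene end that carries the former H3.

The kind of energy and the medium stay the same throughout: electronic energy, in the gas phase; the energies at both levels rest on the geometries optimised at B3LYP-D3(BJ)/def2-SVP; two barriers that lie 1.0 kcal/mol or less apart count as too close to call; a barrier means, for both members, the height above the separated molecules.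

The methyl member's barrier stands at 8.0 kcal/mol and the 4-methoxyphenyl member's at 6.6 kcal/mol at B3LYP-D3(BJ)/def2-SVP; the 4-methoxyphenyl member's is the lower by 1.4 kcal/mol.

The methyl member comes to a barrier of 9.4 kcal/mol at B3LYP-D3(BJ)/def2-TZVP, the 4-methoxyphenyl member to one of 8.0 kcal/mol: the two lie 1.4 kcal/mol apart, and the 4-methoxyphenyl member has the lower barrier.

The barriers move by +1.4 kcal/mol for the methyl member and by +1.4 kcal/mol for the 4-methoxyphenyl member between B3LYP-D3(BJ)/def2-SVP and B3LYP-D3(BJ)/def2-TZVP; the gap, the 4-methoxyphenyl member's barrier less the methyl member's, stays at -1.4 kcal/mol: unchanged to the tenth.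

Across 274 counted pairs of 197 reactions in this class, the sizes of the moves have these medians: 1.8 kcal/mol for a barrier, 0.4 kcal/mol for a gap; for eight of ten gaps the move is 0.8 kcal/mol or less; the order that is called at B3LYP-D3(BJ)/def2-SVP, in 119 pairs, stands at B3LYP-D3(BJ)/def2-TZVP in 102, is turned round in none and is too close to call in 17; this pair is among those counted.

Where a further pair of the class comes in, the gap at B3LYP-D3(BJ)/def2-SVP stands for the gap at B3LYP-D3(BJ)/def2-TZVP, give or take 0.8 kcal/mol in eight cases of ten; the barriers themselves move at least twice as far: 1.8 kcal/mol in the median against 0.4 kcal/mol; none of these numbers says how accurate either level is.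

This pair's gap moves by 0.0 kcal/mol, within the allowance of 0.8 kcal/mol; and the order stands: the lower barrier is the 4-methoxyphenyl member's at B3LYP-D3(BJ)/def2-SVP and at B3LYP-D3(BJ)/def2-TZVP.

How often such an estimate holds was counted on some computed cases of the class; for further cases it may hold less often.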